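`[H]/N=[C:3](\C)[CH:7]=[C:8]=[NH:5]`

A ring of four atoms, N5, C3, C7 and C8, holds every bond change at the saddle point of this step: `[H]/N=[C:3](\C)[CH:7]=[C:8]=[NH:5]>>[H]/N=[C:3](\C)[NH:5][C:8]#[CH:7]`. What can a sceptic read off the drawings alone? In `[H]/N=[C:3](\C)[CH:7]=[C:8]=[NH:5]`, C3 carries the methyl group, a doubly bonded nitrogen with its hydrogen, and C7. C7 is joined by a double bond to C8, and C8 by a double bond to N5. In `[H]/N=[C:3](\C)[NH:5][C:8]#[CH:7]`, C3 keeps the methyl group and the doubly bonded nitrogen, and its third neighbour is N5. N5-C3 forms and C3-C7 breaks. N5-C8 drops to a single bond, and C8-C7 rises to a triple bond. So C3 has exchanged C7 for N5, and the chain of C7, C8 and N5 is intact at both ends of the reaction.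

The drawings carry no energy. What has to be known? How high does the saddle point stand above the reactant, how far apart are the two minima, and how far do those numbers differ from one level to the next?

The saddle point and the minima on both sides were optimised at B3LYP-D3(BJ)/def2-SVP in gas phase, and every other level here is a single point on those geometries. Energies are given in electronic energy at B3LYP-D3(BJ)/def2-SVP in the gas phase, unless something else is named, and a barrier is counted from the minimum at the reactant end of the path.

How high, then, is the saddle point? The calculation finds a 93.0 kcal/mol barrier in electronic energy above the minimum at the reactant end of the path at B3LYP-D3(BJ)/def2-SVP in the gas phase. And the two minima? Between them lies a 13.1 kcal/mol reaction energy in electronic energy between the minima at the two ends of the path at B3LYP-D3(BJ)/def2-SVP in the gas phase.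

A sceptic asks for the same quantities at a second level. What does B3LYP/def2-SVP give, with the dispersion term left off? On those geometries it comes out with a 93.9 kcal/mol barrier in electronic energy above the minimum at the reactant end of the path at B3LYP/def2-SVP//B3LYP-D3(BJ)/def2-SVP in the gas phase. For the two ends of the path it has a 13.0 kcal/mol reaction energy in electronic energy between the minima at the two ends of the path at B3LYP/def2-SVP//B3LYP-D3(BJ)/def2-SVP in the gas phase. What is the size of the dispersion term's effect? At B3LYP-D3(BJ)/def2-SVP, in electronic energy, the D3(BJ) dispersion term moves the barrier, counted from the minimum at the reactant end of the path, by 0.9 kcal/mol, which counts as about the same.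

One level remains, again on those geometries. What does it give for the saddle point? The calculation brings a 92.3 kcal/mol barrier in electronic energy above the minimum at the reactant end of the path at M06-2X/def2-TZVP//B3LYP-D3(BJ)/def2-SVP in the gas phase. For the two ends of the path there is an 11.4 kcal/mol reaction energy in electronic energy between the minima at the two ends of the path at M06-2X/def2-TZVP//B3LYP-D3(BJ)/def2-SVP in the gas phase. And the shift against the geometry's own level? Going from B3LYP-D3(BJ)/def2-SVP to M06-2X/def2-TZVP//B3LYP-D3(BJ)/def2-SVP, in electronic energy in the gas phase, moves the barrier, counted from the minimum at the reactant end of the path, by 0.8 kcal/mol, which counts as about the same.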